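The reactant `C/[N:4]=[CH:8]\[C:6](=[O:5])[NH:1]C` is an open chain. The imine nitrogen N4 is doubly bonded to C8, C8 is joined to the amide carbon C6, and C6 carries the oxygen O5 and the amide nitrogen N1. Both nitrogens bear a methyl group, and N1 keeps its hydrogen. In the product `C[N:4]([CH:8]=[C:6]=[O:5])[NH:1]C` the nitrogen N1 has left C6 and sits on N4, while C8, C6 and O5 stand in a cumulated row, a ketene unit attached to N4.

Read off the drawings, one bond forms and one bond breaks. N1-N4 forms, giving a hydrazine linkage. N1-C6 breaks. Around this exchange the drawn bond orders are redistributed: C6-C8 rises to a double bond, and C8-N4 drops to a single bond. The atoms N1, C6, C8 and N4 lie in sequence in the chain, so the migration of N1 from C6 to N4 closes a ring of four atoms at the transition state; O5 stands outside that ring.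

How far has the migrating nitrogen travelled at the saddle point? To fix terms, by bond order is meant the Wiberg bond order in the IAO basis, at B3LYP-D3(BJ)/def2-SVP. On that scale, N1-N4 is further along than N1-C6 at the transition state, and the transition state is central.

How high is the climb for such a shift? For the energies, what follows is electronic energy at ωB97M-V/def2-TZVP on geometries from B3LYP-D3(BJ)/def2-SVP in the gas phase wherever nothing else is named, with each barrier counted from the minimum at the reactant end of the path. The optimised path has an 82.7 kcal/mol barrier in electronic energy above the minimum at the reactant end of the path at ωB97M-V/def2-TZVP//B3LYP-D3(BJ)/def2-SVP in the gas phase. The ketene product lies at a reaction energy of 46.3 kcal/mol in electronic energy between the minima at the two ends of the path at ωB97M-V/def2-TZVP//B3LYP-D3(BJ)/def2-SVP in the gas phase.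

What could have been said about this barrier from related reactions alone, with nothing known of the case itself? That question needs a definition of what counts as related.

The class is defined by the bonds that form, break and change their bond order (N1-N4 forms, N1-C6 breaks, and C6-C8 and C6-O5 and C8-N4 change their bond order), by one reactant molecule and by the RGD1 data set, computed anew at B3LYP-D3(BJ)/def2-SVP; nothing else is shared by rule. The numbers of the class are counted over 43 of the reactions of this class from the RGD1 data set that we have computed anew, each with a path of our own that joins its two ends.

Over that set the calculations yield a median barrier of the class of 86.4 kcal/mol in electronic energy above the minimum at the reactant end of the path. This median is the anchor; it describes the set and is not a statement about the present molecule. Applied to the present case, the class card's estimate of 86.5 kcal/mol for the barrier in electronic energy above the minimum at the reactant end of the path at ωB97M-V/def2-TZVP//B3LYP-D3(BJ)/def2-SVP in the gas phase, made without this reaction, came out 3.8 kcal/mol too high. How reliable is this way of estimating across the set? Its own test gives a mean absolute error of 9.7 kcal/mol for the card's own estimate of the barrier in electronic energy (the median of the other members), each member left out in turn, and for 28% of the members the left-out estimate lies within two kcal/mol of the calculated barrier.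

The same procedure can be put to the geometry of the saddle point. For the forming bond, the set spans a 10th-percentile N1-N4 length of 1.71 Å at the transition states of the class to a 90th-percentile N1-N4 length of 1.94 Å. For the breaking bond the corresponding limits are a 10th-percentile N1-C6 length of 1.55 Å and a 90th-percentile N1-C6 length of 1.95 Å. The saddle point of this reaction itself shows lengths of 1.87 Å for N1-N4 and 1.58 Å for N1-C6 at the transition state. Against these values, the class card's estimate of 1.81 Å for N1-N4 at the transition state, made without this reaction, came out 0.06 Å too short. For the bond that is given up, the class card's estimate of 1.57 Å for N1-C6 at the transition state, made without this reaction, came out 0.01 Å too short.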